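Question: which bonds change when the two molecules of `C[C:6]#[N+:5][O-:2].C/[N:7]=[CH:8]/CC(F)F>>C[C:6]1=[N:5][O:2][C@H:8](CC(F)F)[N:7]1C` combine, and how high is the barrier of this step?

In the nitrile oxide `C[C:6]#[N+:5][O-:2]`, a methyl group sits on C6, and C6 is joined by a triple bond to N5. N5 bears a formal positive charge and is singly bonded to O2, which bears a formal negative charge. In the imine `C/[N:7]=[CH:8]/CC(F)F`, a methyl group sits on N7, and N7 is joined by a double bond to C8. C8 bears one hydrogen and a side chain: a methylene group, then a carbon with two fluorine atoms and one hydrogen.

The step drawn here, read from left to right, is a 1,3-dipolar cycloaddition of a nitrile oxide to an imine.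

Two bonds form and none breaks. C6-N7 forms, joining the nitrile carbon to the imine nitrogen, and O2-C8 forms, joining the oxygen to the imine carbon. C6-N5 drops to a double bond, and N7-C8 drops to a single bond. N5-O2 is drawn as a single bond on both sides of the arrow. At the saddle point the reacting atoms C6, N5, O2, C8 and N7 form a ring of five atoms.

The product is a five-membered ring with no formal charges. C6 now bears N7 beside its methyl group, and N7 bears C6 beside its own methyl group. C8 now bears O2 beside its hydrogen and side chain, and it is drawn as a stereocentre.

Both barriers are electronic energies in the gas phase, counted from the separated molecules, on geometries from B3LYP-D3(BJ)/def2-SVP. At B3LYP/def2-SVP this step's barrier is 12.5 kcal/mol, at B3LYP-D3(BJ)/def2-SVP 5.4 kcal/mol: a move by -7.1 kcal/mol. Among the 57 steps of its class computed alike the median move is -7.9 kcal/mol; between -9.2 kcal/mol and -5.7 kcal/mol lie eight of ten: this step lies inside that span. The barrier at B3LYP/def2-SVP with the class's median added came within 2.2 kcal/mol of the barrier at B3LYP-D3(BJ)/def2-SVP in eight of ten or more of these steps: allow for as much on a next step of the class. For this step too the sum came within the allowance: 4.6 kcal/mol, 0.8 kcal/mol from its barrier at B3LYP-D3(BJ)/def2-SVP; without the median added the miss is 7.1 kcal/mol; this step is one of the 57 steps counted.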